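`[Cl:1][C:9][Cl:3].CC(=O)OCC[C:5]#[CH:6]>>CC(=O)OCC[C:5]1=[CH:6][C:9]1([Cl:1])[Cl:3]`

`[Cl:1][C:9][Cl:3].FC(F)C[C:5]#[CH:6]>>FC(F)C[C:5]1=[CH:6][C:9]1([Cl:1])[Cl:3]`

Each of the two reactions drawn here, read from left to right, is an addition of a singlet carbene to an alkyne (a cyclopropene forms).

The two structures differ in one group on the side chain of the alkyne: an acetoxymethyl group in the acetoxymethyl member, a difluoromethyl group in the difluoromethyl member. In the acetoxymethyl group, a methylene carbon is bonded to the single-bonded oxygen of an acetate ester; in the difluoromethyl group, one carbon bears two fluorine atoms and a hydrogen. Both alkynes are terminal: C6 bears a hydrogen, C5 bears a methylene, and the varied group is attached to that methylene. The group therefore sits on neither C5 nor C6, but on a direct neighbour of C5. The other reactant is dichlorocarbene in both members, its carbon C9 carrying Cl1 and Cl3. In both reactions, C9-C6 and C9-C5 form, and no bond is drawn as breaking. C6-C5, drawn as a triple bond in the alkyne, is drawn as a double bond in the product. Each product is a cyclopropene with a three-membered ring of carbon atoms. There, C9 is the ring carbon bearing Cl1 and Cl3, C6 keeps its hydrogen, and C5 keeps the side chain.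

The energies at both levels rest on the geometries optimised at B3LYP-D3(BJ)/def2-SVP; at 1.0 kcal/mol or less a gap counts as too close to call; electronic energy and the gas phase apply to every barrier here; a barrier means, for both members, the height above the separated molecules. At M06-2X/def2-TZVP the calculation gives 4.2 kcal/mol for the acetoxymethyl member and 2.6 kcal/mol for the difluoromethyl member; the gap is 1.6 kcal/mol, and the lower barrier is the difluoromethyl member's. The barriers at ωB97M-V/def2-TZVP are 4.7 kcal/mol for the acetoxymethyl member and 3.7 kcal/mol for the difluoromethyl member: the two lie 1.0 kcal/mol apart, too close to call. Between M06-2X/def2-TZVP and ωB97M-V/def2-TZVP the two barriers move by +0.5 kcal/mol (the acetoxymethyl member) and +1.1 kcal/mol (the difluoromethyl member); taken as the difluoromethyl member's barrier less the acetoxymethyl member's, the gap is -1.6 kcal/mol at M06-2X/def2-TZVP and -1.0 kcal/mol at ωB97M-V/def2-TZVP, a move of 0.6 kcal/mol. Across 135 counted pairs of 88 reactions in this class, a single barrier moves by a median of 1.8 kcal/mol, the gap of a pair by a median of 0.1 kcal/mol, signs left aside; eight of ten gaps stay within 0.2 kcal/mol; of the 33 pairs with a called gap at M06-2X/def2-TZVP the order is the same at ωB97M-V/def2-TZVP for 27, the other way round for none and too close to call for 6; this pair is among those counted. Where a further pair of the class comes in, the gap at ωB97M-V/def2-TZVP is usually found within 0.2 kcal/mol of the gap at M06-2X/def2-TZVP; against a gap's 0.1 kcal/mol, a barrier's own median move is 1.8 kcal/mol: twice as much or more; these numbers are on the change of level alone, not on how true either level is. This pair's gap moves by 0.6 kcal/mol, beyond the allowance of 0.2 kcal/mol; the pair's order, called at M06-2X/def2-TZVP, comes too close to call at ωB97M-V/def2-TZVP.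

How often such an estimate holds was counted on some computed cases of the class; for further cases it may hold less often.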